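Starting from the groups in `[CH2:8]=[CH:7][CH:4]=[CH2:1].COC(=O)[CH:2]=[CH2:3]>>COC(=O)[C@@H:2]1[CH2:1][CH:4]=[CH:7][CH2:8][CH2:3]1` as drawn: the one substituent on a reacting atom is the methyl ester group on C2, its carbonyl carbon bonded straight to C2, and the other five reacting carbons carry hydrogens and their chain neighbours and nothing else. The step drawn here, read from left to right, is a Diels-Alder reaction.

The left-hand molecule, `[CH2:8]=[CH:7][CH:4]=[CH2:1]`, is butadiene: four carbons in a row, C8, C7, C4 and C1, with double bonds C8-C7 and C4-C1 and a single bond C7-C4 between them. C8 and C1 are its methylene ends, C7 and C4 its inner carbons, each with one hydrogen. The right-hand molecule, `[CH2:3]=[CH:2]C(=O)OC`, is methyl acrylate: a double bond C3-C2, where C3 is a methylene end and C2 bears one hydrogen and the ester group. The pairing of the ends is set by the labels: C8 meets C3, the carbon without the ester group, and C1 meets C2, the carbon with it. C8-C3 forms. C1-C2 forms. C8-C7 drops to a single bond, C4-C1 drops to a single bond, and C3-C2 drops to a single bond. C7-C4 rises to a double bond. The bonds of the ester group are the same on both sides of the arrow. At the transition state the reacting atoms form a ring of six atoms, and the shape is endo, with the ester carbonyl group s-cis to the C3-C2 double bond. New in the product `COC(=O)[C@@H:2]1[CH2:1][CH:4]=[CH:7][CH2:8][CH2:3]1` is a cyclohexene ring with its one double bond at C7-C4; C2 is now a stereocentre bearing the ester group, one hydrogen, C1 and C3.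

Geometries from B3LYP-D3(BJ)/def2-SVP; on them electronic energies in the gas phase, barriers from the separated molecules. 19.7 kcal/mol at B3LYP/def2-SVP, 10.4 kcal/mol at B3LYP-D3(BJ)/def2-SVP: this step's barrier moves by -9.3 kcal/mol between the two. Its class, 3,831 steps computed alike, has a median of -10.5 kcal/mol for that change, with eight of ten from -12.3 kcal/mol to -9.0 kcal/mol: this step lies inside that span. The barrier at B3LYP/def2-SVP with the class's median added came within 1.8 kcal/mol of the barrier at B3LYP-D3(BJ)/def2-SVP in eight of ten or more of these steps: allow for as much on a next step of the class. For this step too the sum came within the allowance: 9.2 kcal/mol, 1.2 kcal/mol from its barrier at B3LYP-D3(BJ)/def2-SVP.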